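What is the barrier of this one step in two kinds of calculation, and what do I allow for on a next step of its class?

Good question, and we begin with the groups at the reacting atoms in the reaction as drawn: `C[C@@H:2](c1ccccc1)/[CH:9]=[CH:7]\[CH:6]=[CH2:1]>>C/[C:2](c1ccccc1)=[CH:9]\[CH:7]=[CH:6]/[CH3:1]`.

The step drawn here, read from left to right, is a [1,5]-sigmatropic hydrogen shift.

Look first at the reactant, `[CH2:1]=[CH:6]/[CH:7]=[CH:9]\[C@@H:2](C)c1ccccc1`. The atoms C2, C9, C7, C6 and C1 form a chain of five carbons. C2 is a saturated carbon with four different partners: H2, a methyl group, a phenyl ring and C9. As drawn, it is a stereocentre. Next to it, C9 bears one hydrogen and is joined to C7 by a double bond. C7 also bears one hydrogen and is joined to C6 by a single bond. C6 bears one hydrogen as well, and its double bond goes to C1, the methylene end of the chain, which carries two hydrogens and no other group. The reactant therefore holds two double bonds, C9-C7 and C6-C1, linked through C7-C6, with the saturated carbon C2 at one end of that unit and the bare methylene at the other.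

Now the bonds that change, all in the same step. The C2-H2 bond breaks and the new C1-H2 bond forms. C2-C9 rises to a double bond, and so does C7-C6. C9-C7 drops to a single bond, and so does C6-C1. The methyl group on C2 and the phenyl ring keep all their own bonds.

What is new in the product, `[CH3:1]/[CH:6]=[CH:7]\[CH:9]=[C:2](/C)c1ccccc1`, is at the two ends of the chain: C1 is now a methyl group holding the former H2, and C2 has lost its hydrogen, so the phenyl ring and the methyl group now stand on a doubly bonded carbon.

Both barriers are electronic energies in the gas phase, counted from the reactant at its lowest located minimum, on geometries from B3LYP-D3(BJ)/def2-SVP. This step's barrier is 34.5 kcal/mol at B3LYP/def2-SVP and 32.6 kcal/mol at B3LYP-D3(BJ)/def2-SVP: it moves by -1.9 kcal/mol. Among the 502 steps of its class computed alike the median move is -1.2 kcal/mol; between -2.9 kcal/mol and +0.6 kcal/mol lie eight of ten: this step lies inside that span. Add the class's median to a barrier at B3LYP/def2-SVP: in eight of ten or more of these steps the sum lay within 1.8 kcal/mol of the barrier at B3LYP-D3(BJ)/def2-SVP; on a next step of the class allow for as much. On this step itself 34.5 kcal/mol with the median added gives 33.3 kcal/mol, 0.7 kcal/mol from the 32.6 kcal/mol at B3LYP-D3(BJ)/def2-SVP: within that allowance.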